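`COc1cccc(-[n:7]2[n:2][c:8](C)[o:5][c:1]2=O)c1`

A methyl group sits on C8, and a phenyl ring with a methoxy group at its meta position sits on N7. C1 carries a carbonyl oxygen and no carbon group. N2 and O5 carry no substituent at all. With its labels, the starting material `COc1cccc(-n2nc(C)oc2=O)c1` is written `COc1cccc(-[n:7]2[n:2][c:8](C)[o:5][c:1]2=O)c1`. It is a five-membered ring of two nitrogens, two carbons and one oxygen, joined by a single bond to a benzene ring. Going round the heterocycle, N7 is bonded to N2, N2 to C8, C8 to O5, O5 to C1, and C1 closes the circuit at N7. The whole change, with every reacting atom labelled, is `COc1cccc(-[n:7]2[n:2][c:8](C)[o:5][c:1]2=O)c1>>COc1cccc([N-:7][N+:2]#[C:8]C)c1.O=[C:1]=[O:5]`.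

The reaction cuts the ring in two places in the same step: C8-O5 breaks and N7-C1 breaks. No bond forms between atoms that were apart in the ring. C1-O5 rises to a double bond. C1 leaves with O5 and its carbonyl oxygen as carbon dioxide, `O=C=O`. The remaining ring atoms stay connected as an open chain, `C[C:8]#[N+:2][N-:7]c1cccc(OC)c1`, and C8-N2 is drawn there as a triple bond. In that drawing, N2 bears a positive charge and N7 a negative charge. The methyl group stays on C8, now one end of the chain. The methoxyphenyl group stays on N7, the other end, with the methoxy group still at its meta position. The benzene ring and its methoxy group are carried through as drawn, and all the atoms of the starting material are found in the two products.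

For this reaction's class there is a card, counted over 33 reactions that we computed ourselves; as drawn, each is a loss of carbon dioxide from a 1,3,4-oxadiazol-2(3H)-one to a nitrile imine, and each has a path that joins its two ends; all of them start from a 1,3,4-oxadiazol-2(3H)-one with a methyl, phenyl or pentafluorophenyl group at position 5 and a carbon-bound group on the nitrogen at position 3; the card was counted without this reaction, of which the same holds. Energies are electronic energies at ωB97M-V/def2-TZVP//B3LYP-D3(BJ)/def2-SVP in the gas phase; a barrier counts from the minimum at the reactant end of the path. Eight of ten barriers of the card lie between 57.3 kcal/mol and 60.1 kcal/mol; the median, 59.2 kcal/mol, is the estimate for this reaction. How far such an estimate carries, the members show: left out in turn and given the median of the others, they are missed by 0.9 kcal/mol on the mean; for 88% of them the estimate lies within two kcal/mol. For this reaction the calculation gives a barrier of 59.4 kcal/mol. That lies inside the span of the card's middle eight tenths. At 0.2 kcal/mol too low, the estimate's miss is smaller than the card's mean error of 0.9 kcal/mol. At the saddle point, for C8-O5 eight of ten of the card's reactions have 2.27 Å to 2.46 Å; their median, the estimate, is 2.30 Å, and the calculation gives 2.31 Å, 0.01 Å from it; for N7-C1 eight of ten of the card's reactions have 1.66 Å to 1.78 Å; their median, the estimate, is 1.76 Å, and the calculation gives 1.75 Å, 0.01 Å from it. By how far its bonds have changed, this is a late transition state.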